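`C[C:8](C)=[N+:3]=[N-:9].C/[CH:4]=[CH:7]/C>>C[C:8]1(C)[N:3]=[N:9][C@H:7](C)[C@H:4]1C`

`C[C:8](C)=[N+:3]=[N-:9].C/[CH:4]=[CH:7]/C=O>>C[C:8]1(C)[N:3]=[N:9][C@H:7](C=O)[C@H:4]1C`

As drawn, from left to right, either reaction is a 1,3-dipolar cycloaddition of a diazo compound to an alkene.

One group separates the two structures: on C7 the methyl member carries a methyl group, and the formyl member carries a formyl group in its place. C7 is an alkene carbon that takes on a new bond in the reaction, so the changed group stands directly on a reacting atom. The diazo partner is the same molecule in both members: its carbon C8 bears two methyl groups and is double-bonded to N3, with the formal positive charge on N3 and the formal negative charge on the terminal N9. The alkene partner has a trans double bond C4-C7, and C4 bears a methyl group in both members; in the formyl member this partner is an aldehyde. Two bonds form, C8-C4 and N9-C7. C8-N3 drops to a single bond, and C4-C7 drops to a single bond; N3-N9 is drawn double on both sides. The products are neutral pyrazolines, rings of five atoms, C8, N3, N9, C7 and C4, with two methyl groups on C8, a methyl group on C4, and on C7 the methyl or formyl group of the member concerned.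

A barrier means, for both members, the height above the separated molecules; no lower barrier is named where the two lie within 1.0 kcal/mol; one set of geometries, from the gas phase, serves both media; electronic energy and the level B3LYP-D3(BJ)/def2-SVP apply to every barrier here. In the gas phase, the methyl member has a barrier of 12.2 kcal/mol and the formyl member one of 3.3 kcal/mol; the gap is 8.9 kcal/mol, and the lower barrier is the formyl member's. For the methyl member the barrier in a conductor-like polarizable continuum model of toluene is 12.7 kcal/mol, for the formyl member it is 3.8 kcal/mol, a gap of 8.9 kcal/mol with the formyl member as the lower. The barriers move by +0.5 kcal/mol for the methyl member and by +0.5 kcal/mol for the formyl member between the gas phase and the conductor-like model of toluene; the gap, the formyl member's barrier less the methyl member's, stays at -8.9 kcal/mol: unchanged to the tenth. Over 121 counted pairs, made of 138 reactions of this class, a single barrier moves by a median of 0.5 kcal/mol, the gap of a pair by a median of 0.3 kcal/mol, signs left aside; eight of ten gaps stay within 0.6 kcal/mol; of the 101 pairs whose gap is called in the gas phase, the order in the conductor-like model of toluene is the same in 100, the reverse in none and too close to call in 1; this pair is among those counted. With a further pair of the class in view, the estimate of the gap in the conductor-like model of toluene is the gap in the gas phase, to within 0.6 kcal/mol in eight cases of ten; the barriers themselves move somewhat further: 0.5 kcal/mol in the median against 0.3 kcal/mol, less than twice as far; none of these numbers says how accurate the continuum model is. For this pair the gap's move is 0.0 kcal/mol: within the 0.6 kcal/mol that covers eight cases of ten; and the order stands: the lower barrier is the formyl member's in the gas phase and in the conductor-like model of toluene.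

How often such an estimate holds was counted on some computed cases of the class; for further cases it may hold less often.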